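How high is the barrier of this step, and which of the many possible numbers do I quote?

Start with the drawing: `COc1ccc([C:7](=[O:3])/[CH:1]=[CH:4]\[O:8][SiH3:2])cc1>>COc1ccc(/[C:7]([O:3][SiH3:2])=[CH:1]/[CH:4]=[O:8])cc1`. On the left, the silyl group sits on O8, and O8 is bonded to C4. C4 is doubly bonded to C1, and C1 is joined to C7. C7 carries O3 as a carbonyl oxygen and also bears the methoxyphenyl ring. Silicon bears three hydrogens. On the right, the silyl group sits on O3, and C4 carries O8 as an aldehyde oxygen. So O3-Si2 forms and O8-Si2 breaks. Along the chain, C7-C1 rises to a double bond, C4-O8 rises to a double bond, O3-C7 drops to a single bond and C1-C4 drops to a single bond. The step drawn here, read from left to right, is a 1,5-shift of a silyl group between the two oxygens of a silyl enol ether of a 1,3-dicarbonyl compound.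

What could one say from the structures alone? The forecaster pictured the silicon briefly bonded to both oxygens, with no intermediate. It reasoned that silicon would take a fifth neighbour readily. It reasoned that the small hydrogens on silicon would make the transition state easy to reach. The forecaster judged that the barrier would lie above a simple conformational change and below a comparable carbon shift. The forecaster reasoned that the aldehyde carbonyl of the product would be less stabilized than the aryl ketone carbonyl of the reactant. It thought that the product would lose some conjugation and gain little. It expected the shift to run uphill, with the silyl group preferring O8.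

Now for the height itself, and the convention behind it. Energies are given in electronic energy at ωB97M-V/def2-TZVP//B3LYP-D3(BJ)/def2-SVP in the gas phase, unless something else is named, and a barrier is counted from the reactant at its lowest located minimum. For the saddle point between these two structures, the calculation gives a barrier in electronic energy above the reactant at its lowest located minimum at ωB97M-V/def2-TZVP//B3LYP-D3(BJ)/def2-SVP in the gas phase that comes to 4.3 kcal/mol. The blind forecast of 20.0 kcal/mol for the barrier in electronic energy above the reactant at its lowest located minimum at ωB97M-V/def2-TZVP//B3LYP-D3(BJ)/def2-SVP in the gas phase came out 15.7 kcal/mol too high.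

That is one figure for one saddle point, and the kind of energy can now be changed step by step. Zero-point energy is the vibrational energy that a molecule keeps even in its lowest state. With that term in place, the step has a barrier in electronic energy with zero-point energy above the reactant at its lowest located minimum at ωB97M-V/def2-TZVP//B3LYP-D3(BJ)/def2-SVP in the gas phase that comes to 4.2 kcal/mol. Enthalpy comes next, with a barrier in enthalpy above the reactant at its lowest located minimum at ωB97M-V/def2-TZVP//B3LYP-D3(BJ)/def2-SVP in the gas phase that comes to 3.6 kcal/mol. Free energy brings a barrier in free energy (harmonic, 1 atm) above the reactant at its lowest located minimum at ωB97M-V/def2-TZVP//B3LYP-D3(BJ)/def2-SVP in the gas phase that comes to 5.6 kcal/mol. A separate treatment of the low modes gives a barrier in free energy (low modes after Grimme, 1 atm) above the reactant at its lowest located minimum at ωB97M-V/def2-TZVP//B3LYP-D3(BJ)/def2-SVP in the gas phase that comes to 4.9 kcal/mol. The standard state comes at the end of this list, and the harmonic treatment there has a barrier in free energy (harmonic, 1 M) above the reactant at its lowest located minimum at ωB97M-V/def2-TZVP//B3LYP-D3(BJ)/def2-SVP in the gas phase that comes to 5.6 kcal/mol. Its partner with the low modes treated apart is a barrier in free energy (low modes after Grimme, 1 M) above the reactant at its lowest located minimum at ωB97M-V/def2-TZVP//B3LYP-D3(BJ)/def2-SVP in the gas phase that comes to 4.9 kcal/mol.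

Now keep the geometries and change the level. Keeping the structures of the saddle point and of the minima on both sides as B3LYP-D3(BJ)/def2-SVP gave them, the barrier in electronic energy above the reactant at its lowest located minimum in the gas phase is 4.5 kcal/mol at B3LYP-D3(BJ)/def2-SVP, 4.6 kcal/mol at B3LYP-D3(BJ)/def2-TZVP, 3.2 kcal/mol at PBE0-D3(BJ)/def2-TZVP and 4.3 kcal/mol at ωB97M-V/def2-TZVP. Taking these one at a time, set against B3LYP-D3(BJ)/def2-SVP, B3LYP-D3(BJ)/def2-TZVP//B3LYP-D3(BJ)/def2-SVP moves the barrier, counted from the reactant at its lowest located minimum, by 0.1 kcal/mol, which counts as about the same, both in electronic energy in the gas phase. Next, set against B3LYP-D3(BJ)/def2-SVP, PBE0-D3(BJ)/def2-TZVP//B3LYP-D3(BJ)/def2-SVP lowers the barrier, counted from the reactant at its lowest located minimum, by 1.3 kcal/mol, both in electronic energy in the gas phase.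

Where does the step lead? The calculation finds a reaction energy in electronic energy between the minima at the two ends of the path at ωB97M-V/def2-TZVP//B3LYP-D3(BJ)/def2-SVP in the gas phase that comes to 1.4 kcal/mol. The geometry's own level has a reaction energy in electronic energy between the minima at the two ends of the path at B3LYP-D3(BJ)/def2-SVP in the gas phase that comes to 0.9 kcal/mol. There is also a reaction energy in electronic energy between the separate, relaxed molecules of the two sides at ωB97M-V/def2-TZVP//B3LYP-D3(BJ)/def2-SVP in the gas phase that comes to 1.4 kcal/mol. The blind forecast of 3.0 kcal/mol for the reaction energy in electronic energy between the separate, relaxed molecules of the two sides at ωB97M-V/def2-TZVP//B3LYP-D3(BJ)/def2-SVP in the gas phase came out 1.6 kcal/mol too high, which counts as a hit.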